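`C[C:9]([O:5][C@@H:3](C1CC1)[CH:8]=[CH2:7])=[CH2:6]`

I start with the ring. Six atoms take part: C3, O5, C9, C6, C7, C8. At the saddle point they close into a ring of six atoms, in a chair shape.

The reactant is `C[C:9]([O:5][C@@H:3](C1CC1)[CH:8]=[CH2:7])=[CH2:6]`. C3 carries a cyclopropyl group, the oxygen O5 and the vinyl group of C8 and C7. O5 is bonded to C9, and C9 carries a methyl group and the methylene end C6.

Now the bonds. C6-C7 forms. O5-C3 breaks. C9-O5 rises to a double bond. C3-C8 rises to a double bond. C6-C9 drops to a single bond. C8-C7 drops to a single bond. One bond forms, one breaks, four change their order. That gives the ketone `C[C:9](=[O:5])[CH2:6][CH2:7]/[CH:8]=[CH:3]\C1CC1`.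

One molecule, one saddle point. How high is the barrier? And which number do I mean when I say that word? What kind of energy, and counted from where?

I fix the convention at this point: unless something else is named, an energy here is an electronic energy at ωB97M-V/def2-TZVP on geometries from B3LYP-D3(BJ)/def2-SVP in the gas phase, and a barrier is counted from the reactant at its lowest located minimum.

With that fixed, the calculation gives a barrier in electronic energy above the reactant at its lowest located minimum at ωB97M-V/def2-TZVP//B3LYP-D3(BJ)/def2-SVP in the gas phase that comes to 32.8 kcal/mol.

Now I walk through the kinds of energy, one at a time. Zero-point energy is the next stop: going from electronic energy to electronic energy with zero-point energy at B3LYP-D3(BJ)/def2-SVP in the gas phase lowers the barrier, counted from the reactant at its lowest located minimum, by 1.1 kcal/mol. The saddle point then has a barrier in electronic energy with zero-point energy above the reactant at its lowest located minimum at ωB97M-V/def2-TZVP//B3LYP-D3(BJ)/def2-SVP in the gas phase that comes to 31.7 kcal/mol.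

I move one kind further and find a barrier in enthalpy above the reactant at its lowest located minimum at ωB97M-V/def2-TZVP//B3LYP-D3(BJ)/def2-SVP in the gas phase that comes to 31.3 kcal/mol.

Then free energy. The free energy of activation is the free energy of the transition state minus that of the chosen starting point, and it is the quantity that enters the rate expression. In the harmonic treatment, going from electronic energy to free energy (harmonic, 1 atm) at B3LYP-D3(BJ)/def2-SVP in the gas phase moves the barrier, counted from the reactant at its lowest located minimum, by 0.2 kcal/mol, which counts as about the same. The computed value is a barrier in free energy (harmonic, 1 atm) above the reactant at its lowest located minimum at ωB97M-V/def2-TZVP//B3LYP-D3(BJ)/def2-SVP in the gas phase that comes to 32.6 kcal/mol.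

What does the standard state do? At the other standard state the step shows a barrier in free energy (harmonic, 1 M) above the reactant at its lowest located minimum at ωB97M-V/def2-TZVP//B3LYP-D3(BJ)/def2-SVP in the gas phase that comes to 32.6 kcal/mol.

Now the starting point of the count. The path from the saddle point runs back to a minimum of its own. Counted from there, the step has a barrier in electronic energy above the minimum at the reactant end of the path at ωB97M-V/def2-TZVP//B3LYP-D3(BJ)/def2-SVP in the gas phase that comes to 30.6 kcal/mol.

One thing is left, the treatment of the low modes. With it the calculation arrives at a barrier in free energy (low modes after Grimme, 1 atm) above the reactant at its lowest located minimum at ωB97M-V/def2-TZVP//B3LYP-D3(BJ)/def2-SVP in the gas phase that comes to 32.2 kcal/mol.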